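An aldehyde group sits directly on a ring carbon of a cyclobutane: `O=[CH:8][CH:5]1CCC1>>[H][H].O=[C:8]=[C:5]1CCC1`. Sorted by what happens to the bonds, this step stands with steps that start from one molecule, from two public data sets, recomputed at one level, in which likewise a hydrogen-hydrogen bond forms, two carbon-hydrogen bonds break and a carbon-carbon single bond becomes a double bond. Of a structure only the changing bonds, and which of them have an atom in common, decide on membership; 9 non-hydrogen atoms is the largest member's size. The reactant is cyclobutanecarbaldehyde, a single neutral molecule of five carbons and one oxygen. Its aldehyde carbon, C8, carries three substituents as drawn: the doubly bonded oxygen, the hydrogen H8 and the ring carbon C5. C5 is a ring methine carbon: it carries H5 and C8 and is bonded to two ring methylene groups. The fourth ring carbon is a methylene group bonded to those two. H8 and H5 sit on adjacent carbons, one at each end of the C8-C5 bond. The C8-H8 bond breaks and the C5-H5 bond breaks, and the H8-H5 bond forms between the two hydrogens, giving dihydrogen as one product. The C8-C5 bond rises to a double bond, and the other product is a ketene: C8 now bears the oxygen and C5 alone, and C5 bears C8 and its two ring neighbours. At the saddle point the reacting atoms C8, C5, H5 and H8 form a ring of four atoms. Measured from the minimum at the reactant end of the path, the two barriers share one level, B3LYP-D3(BJ)/def2-SVP, which also gave geometries and harmonic frequencies; the gas counts as ideal, 1 atm, 298.15 K; in this class one molecule passes through the saddle point. Zero-point energy, thermal enthalpy and entropy all change on the way up; the first two changes, and minus the temperature times the third, make the electronic barrier a free energy of activation. In free energy the barrier of this step reads 74.4 kcal/mol, in electronic energy 80.9 kcal/mol: they differ by the correction, -6.5 kcal/mol. 87 steps counted for the class: a median correction of -6.6 kcal/mol, four in five between -7.8 kcal/mol and -5.6 kcal/mol; this step's correction lies inside that range. Taking 6.6 kcal/mol off the electronic barrier of each of these steps gave the one in free energy to within 1.2 kcal/mol in at least four cases in five: the margin to keep. On this step the rule predicts 74.3 kcal/mol, the calculation finds 74.4 kcal/mol, 0.1 kcal/mol away, inside the margin.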